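The groups at the reacting atoms are the place to begin, and all of them can be read off `CS(=O)(=O)[N:9]=[N+:1]=[N-:8].Brc1ccc([C:2]#[CH:5])cc1>>CS(=O)(=O)[n:9]1[n:1][n:8][c:2](-c2ccc(Br)cc2)[cH:5]1`. In the azide `CS(=O)(=O)[N:9]=[N+:1]=[N-:8]`, N9 carries a methylsulfonyl group: a sulfur with two oxygens and a methyl on it, bonded directly to that nitrogen. N9 is joined to N1, and N1 is joined to N8, which makes a chain of three nitrogens. As drawn, N1 has the formal plus charge and N8 the formal minus charge, and N8 carries no group at all. The alkyne `[CH:5]#[C:2]c1ccc(Br)cc1` has two different ends. C2 carries a para-bromophenyl ring, with the bromine on the ring carbon opposite the alkyne. C5 carries one hydrogen and nothing else.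

The step drawn here, read from left to right, is a 1,3-dipolar cycloaddition of an azide to an alkyne.

Now the bookkeeping, done the way I check any scheme, atom by atom from left to right. Two new bonds appear: N9-C5 forms and N8-C2 forms. The drawing settles which end goes where: the nitrogen with the sulfonyl group bonds to the carbon with the hydrogen, and the end nitrogen with no group bonds to the carbon with the aryl ring. The triple bond between C5 and C2 is gone on the right, and those two carbons stay bonded as neighbours. Every atom of both starting molecules is still present in `CS(=O)(=O)n1cc(-c2ccc(Br)cc2)nn1`, and no bond is marked as breaking.

The product is a five-membered ring of three nitrogens and two carbons. Walking round it from the sulfonyl nitrogen gives N9, N1, N8, C2, C5 and back to N9. Each group stays where it started: the methylsulfonyl group on N9, the para-bromophenyl ring on C2 and the hydrogen on C5. That puts C5 between N9 and C2, so the two substituents stand on ring atoms with C5 between them. N1 and N8 carry no substituent in the product, and the formal charges of the azide no longer appear in the drawing.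

At B3LYP-D3(BJ)/def2-SVP in the gas phase: electronic energies, counted from the complex of the two partners; a bond's progress is the share made of its change in Wiberg bond order between the path's two ends. 22.3 kcal/mol is the barrier, -61.1 kcal/mol the reaction energy. At the saddle point N9-C5 measures 2.15 Å (bond order 0.29) and N8-C2 measures 2.24 Å (bond order 0.28). There the two forming bonds have come 23% of their way on the mean; in its class, 145 steps computed alike, the median is 22% and eight of ten lie between 21% and 24%: this step lies at the upper edge of that span, within a point of its end. Halved at the median of their reaction energies, -66.6 kcal/mol, these steps show a median of 21% at the saddle points of the more downhill half and of 22% in the other half: within a point of each other: in this class the two halves do not part; this step is of the less downhill half. Beside two other classes computed alike, from the most downhill on, each with its median reaction energy and the median of how far the bonds have come at its saddle points: this step's own class, 145 steps: -66.6 kcal/mol, 22%; 120 steps of the kind a propargyl Claisen-type [3,3]-sigmatropic rearrangement to an allene: -24.9 kcal/mol, 38%; 408 steps of the kind a cheletropic loss of sulfur dioxide from a 3-sulfolene to a diene: +1.1 kcal/mol, 54%. A next step of this step's class has 2 points to allow for around the class's median: eight of ten or more of its steps keep within that. At the more reliable ωB97M-V/def2-TZVP the median reaction energy for the cheletropic loss of sulfur dioxide from a 3-sulfolene to a diene would be about +14 kcal/mol in place of +1.1 kcal/mol.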